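We begin where the forecaster began, with the step on the board: `CCC[C:1]1=[CH:9][C@:10]2(C)[N:8]=[N:4][C@H:5]1[N:2]=[N:3]2>>CCC[c:1]1[cH:5][n:4][n:8][c:10](C)[cH:9]1.[N:2]#[N:3]`. The forecaster pictured a bridge of two nitrogens ready to leave the ring as a single small molecule. The step drawn here, read from left to right, is a retro-Diels-Alder loss of dinitrogen from the bicyclic adduct of an azine and an alkyne.

Let us read the drawing slowly, as anyone at this board can. C5 and C10 are the two bridgeheads, and three bridges of two atoms each run between them. C1 and C9 form one bridge and carry a double bond, N4 and N8 form the second and carry a double bond, and N2 and N3 form the third and carry a double bond as well. C1 bears the propyl group, C10 bears the methyl group, and C5 and C9 carry one hydrogen each. Two bonds break as drawn, C10-N3 and N2-C5. The pair N2 and N3 departs as `N#N`, and the six-membered ring remains as `CCCc1cnnc(C)c1`.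

Now we follow the forecaster, who had only this drawing to go on. The forecaster thought of two forces pulling the same way. It reasoned that the nitrogen pair should trade a double bond for a triple bond, and that the ring should settle into the form of the product in the same event. The forecaster concluded that so strong a pull should keep the barrier down and bring the transition state early. The two breaking bonds should then be stretched only modestly beyond single-bond lengths. The forecaster reasoned that the methyl group would make C10 a tertiary centre, and that C10-N3 should loosen marginally more readily than N2-C5. The forecaster argued that the molecule would still be one unit at the transition state, and that the barrier in free energy should stay close to the electronic one.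

With that on the board, we turn to the calculation and walk along the path from its start. The computed reactant has a C10-N3 distance of 1.53 Å at the reactant end of the path and an N2-C5 distance of 1.52 Å. Moving along the path we reach the saddle point, which carries a single imaginary frequency of 419i cm-1. We ask how that motion divides between the two bonds, and of the stretching of the two breaking bonds in the imaginary mode, C10-N3 makes up 50%.

Take the bridgehead with the methyl group. There the optimised structure has a C10-N3 distance of 1.70 Å at the transition state. The forecast of 1.86 Å for C10-N3 came out 0.16 Å too long. Now we cross to the bridgehead with the hydrogen, where we read an N2-C5 distance of 1.67 Å. The forecast of 1.80 Å for N2-C5 came out 0.13 Å too long, which counts as a hit. Side by side, C10-N3 at the transition state, 1.70 Å, and N2-C5, 1.67 Å, are about the same.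

Lengths alone tell us little about how far the electrons have travelled, and for that we want a second ruler: charges are IAO charges and bond orders are Wiberg bond orders in the IAO basis, at B3LYP-D3(BJ)/def2-SVP. The breaking pair stands at a C10-N3 bond order of 0.69 at the transition state and an N2-C5 bond order of 0.72. The departing nitrogens show an N3-N2 bond order of 2.19. Inside the ring we read an N4-N8 bond order of 1.82 and a C9-C1 bond order of 1.71. We can express the breaking pair as progress along the way to the product. C10-N3 has covered 23% of the way to its product bond order, and N2-C5 has covered 21% of the way to its product bond order. The two breaking bonds have made 22% of their change in bond order on average. That brings us to the place of the saddle point on the path: the blind forecast that the transition state would be early holds: the transition state is early.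

What about the timing within the pair? C10-N3 and N2-C5 are about equally far along at the transition state. Along the path C10-N3 and N2-C5 change together, and along the path the bonds change in one stage. The calculation condenses this into a synchronicity of 0.96 at the transition state.

A glance at the atoms of the breaking bonds comes next. On the nitrogen at the methyl end we see N3 with a charge of -0.09 e at the reactant end of the path and N3 with a charge of -0.06 e at the transition state. Its partner at the hydrogen end has N2 with a charge of -0.09 e at the reactant end of the path and N2 with a charge of -0.05 e at the transition state.

The heights remain, and we take them last. What follows is free energy (low modes after Grimme, 1 M) at ωB97M-V/def2-TZVP on geometries from B3LYP-D3(BJ)/def2-SVP in the gas phase, with each barrier counted from the reactant at its lowest located minimum, wherever nothing else is named. Over the whole step the calculation arrives at a -72.5 kcal/mol reaction energy between the separate, relaxed molecules of the two sides, in free energy (low modes after Grimme, 1 M) at ωB97M-V/def2-TZVP//B3LYP-D3(BJ)/def2-SVP in the gas phase. The way up to the saddle point is a barrier that comes to 1.3 kcal/mol above the reactant at its lowest located minimum, in free energy (low modes after Grimme, 1 M) at ωB97M-V/def2-TZVP//B3LYP-D3(BJ)/def2-SVP in the gas phase. The blind forecast of 6.0 kcal/mol for the barrier in free energy (low modes after Grimme, 1 M) above the reactant at its lowest located minimum at ωB97M-V/def2-TZVP//B3LYP-D3(BJ)/def2-SVP in the gas phase came out 4.7 kcal/mol too high.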